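Reacting atoms, as drawn. In `Clc1ccc(-c2cccc[n:3]2)cc1`, N3 has two ring carbons as neighbours, carries no hydrogen and has no formal charge. One of those neighbours holds a para-chlorophenyl group, and the other holds a hydrogen. In `[CH2:9]1[O:7][O:6]1`, O7 is bonded to O6 and to C9, O6 is also bonded to C9, and C9 carries two hydrogens. Whole step: `Clc1ccc(-c2cccc[n:3]2)cc1.[CH2:9]1[O:7][O:6]1>>Clc1ccc(-c2cccc[n+:3]2[O-:7])cc1.[CH2:9]=[O:6]`. The step drawn here, read from left to right, is an oxidation of a pyridine at nitrogen to its N-oxide by a dioxirane.

Note to self on the left side: the pyridine is a six-membered ring of five carbons and one nitrogen, joined through a single bond to a benzene ring, and the chlorine stands para to that link. The dioxirane is a three-membered ring of one carbon and two oxygens, with single bonds all round.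

Right side, two molecules. The first, `Clc1ccc(-c2cccc[n+:3]2[O-:7])cc1`, has N3 bonded to three atoms: its two ring carbons and O7. Here N3 carries a formal plus charge and O7 a formal minus charge, and O7 has N3 as its one bonded neighbour. The second, `[CH2:9]=[O:6]`, is formaldehyde, built from C9 and O6 with the two hydrogens on the carbon.

Bond by bond: N3-O7 is the new bond. O7-O6 breaks, and O7-C9 breaks as well, so O7 passes from its ring partners to N3 and the dioxirane ring is gone. O6-C9 rises to a double bond, and that bond is all O6 has on the right side.

The geometries come from B3LYP-D3(BJ)/def2-SVP and stay the same at both levels; by reaction energy is meant the difference between the separate, relaxed molecules of the two sides; all energies are electronic energies in the gas phase. For this step the calculation gives a reaction energy of -32.1 kcal/mol at B3LYP-D3(BJ)/def2-SVP and of -25.4 kcal/mol at ωB97M-V/def2-TZVP; that is a shift of +6.7 kcal/mol. Over 36 counted steps of this class, the shift has its median at +6.8 kcal/mol; +6.2 kcal/mol to +7.7 kcal/mol holds eight of ten; this step is among those counted and lies inside that span. Given a further step of the class, the estimate of the reaction energy at ωB97M-V/def2-TZVP is the value at B3LYP-D3(BJ)/def2-SVP plus 6.8 kcal/mol, usually to within 0.9 kcal/mol, as far as that span reaches from the median; that margin is on the change of level alone. On this step: -32.1 kcal/mol plus 6.8 kcal/mol gives -25.3 kcal/mol, where ωB97M-V/def2-TZVP gives -25.4 kcal/mol; the two values lie 0.1 kcal/mol apart, inside the margin; the rule aside, 6.7 kcal/mol separates the value at B3LYP-D3(BJ)/def2-SVP from the value at ωB97M-V/def2-TZVP.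

How often such an estimate holds was counted on some computed cases of the class; for further cases it may hold less often.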